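`C[c:4]1[n:10][n:1][cH:5][n:2][n:8]1.CC/[CH:7]=[CH:9]/[N+](=O)[O-]>>CC[C@H:7]1[C@@:4]2(C)[N:10]=[N:1][C@H:5]([N:2]=[N:8]2)[C@@H:9]1[N+](=O)[O-]`

`C[c:4]1[n:10][n:1][cH:5][n:2][n:8]1.O=[N+]([O-])/[CH:9]=[CH:7]/C1CC1>>C[C@:4]12[N:10]=[N:1][C@H:5]([N:2]=[N:8]1)[C@H:9]([N+](=O)[O-])[C@H:7]2C1CC1`

The two reactions drawn here belong to one class: read from left to right, each is a Diels-Alder reaction of an azine with an alkene or allene.

The single change between the two structures is the group on C7: an ethyl group in the ethyl member, a cyclopropyl group in the cyclopropyl member. The azine is the same in both, a tetrazine: a six-membered ring of four nitrogen atoms and two carbon atoms, with a methyl group on one carbon and a hydrogen on the other. Around the ring run C4, N10, N1, C5, N2 and N8; C4 bears the methyl group and C5 the hydrogen. The alkene in each member is a nitroalkene with the double bond C7-C9, the nitro group on C9 and the varied group on C7, the two drawn trans across the double bond. Two bonds form in both members: C4-C7 and C5-C9. No bond is drawn as breaking. C7-C9 drops to a single bond. N8-N2 rises to a double bond, and so does N10-N1. C4-N8, C4-N10, N2-C5 and N1-C5 each drop to a single bond. The varied group stands directly on C7, an atom that gains a bond, and C7 is joined in that new bond to the methyl-bearing C4. Each product is a bicycle with C4 and C5 as bridgeheads, linked through N10-N1, through N8-N2 and through C7-C9.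

Either member's barrier starts from the separated molecules; one set of geometries, from B3LYP-D3(BJ)/def2-SVP, serves both levels; no lower barrier is named where the two lie within 1.0 kcal/mol; the numbers compared are electronic energies in the gas phase.

For the ethyl member the barrier at B3LYP-D3(BJ)/def2-SVP is 14.0 kcal/mol, for the cyclopropyl member it is 15.0 kcal/mol; the gap, 1.0 kcal/mol, is too close to call.

At B3LYP-D3(BJ)/def2-TZVP the calculation gives 18.4 kcal/mol for the ethyl member and 19.9 kcal/mol for the cyclopropyl member: the two lie 1.5 kcal/mol apart, and the ethyl member has the lower barrier.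

The ethyl member's barrier moves by +4.4 kcal/mol from B3LYP-D3(BJ)/def2-SVP to B3LYP-D3(BJ)/def2-TZVP, the cyclopropyl member's by +4.9 kcal/mol; with its sign, as the cyclopropyl member's barrier less the ethyl member's, the gap reads +1.0 kcal/mol and then +1.5 kcal/mol: a move of 0.5 kcal/mol.

Taking the counted pairs of the class together, 406 pairs of 314 reactions, a single barrier moves by a median of 4.3 kcal/mol, the gap of a pair by a median of 0.6 kcal/mol, signs left aside; eight of ten gaps stay within 1.3 kcal/mol; the order that is called at B3LYP-D3(BJ)/def2-SVP, in 254 pairs, stands at B3LYP-D3(BJ)/def2-TZVP in 203, is turned round in none and is too close to call in 51; the count takes in this pair too.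

As for a further pair of this class, carry the gap over from B3LYP-D3(BJ)/def2-SVP to B3LYP-D3(BJ)/def2-TZVP unchanged and allow 1.3 kcal/mol, which covers eight cases of ten; the barriers themselves move at least twice as far: 4.3 kcal/mol in the median against 0.6 kcal/mol; these numbers are on the change of level alone, not on how true either level is.

With 0.5 kcal/mol, the move of this pair's gap lies within the allowance of 1.3 kcal/mol; too close to call at B3LYP-D3(BJ)/def2-SVP, the pair's order is called at B3LYP-D3(BJ)/def2-TZVP: the ethyl member has the lower barrier.

How often such an estimate holds was counted on some computed cases of the class; for further cases it may hold less often.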